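`CC[S+:7]([CH2:4][CH3:9])[CH-:6]CC(C)C`

What stays the same in both reactions is the sulfur end: S7 carries a formal positive charge and two ethyl groups, and it is bonded to C6, which carries a formal negative charge, as in `CC[S+:7]([CH2:4][CH3:9])[CH-:6]CC(C)C` and `CC[S+:7]([CH2:4][CH3:9])[CH-:6]c1ccc([N+](=O)[O-])cc1`. Both follow one drawn change, written here for the isobutyl member: `CC[S+:7]([CH2:4][CH3:9])[CH-:6]CC(C)C>>[CH2:9]=[CH2:4].CC[S:7][CH2:6]CC(C)C`. H9 passes from C9 to C6, so H9-C6 forms while H9-C9 breaks, and C4-S7 breaks as well. C4 and C9 leave as ethene, beside a neutral sulfide.

Only the group on C6 differs: isobutyl in one member, 4-nitrophenyl in the other. That group therefore sits directly on an atom that gains a bond. What does this one change do to the barrier, and what does it do to each bond at the transition state?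

An energy means nothing until its terms are fixed: unless the sentence names something else, read every energy as electronic energy at ωB97M-V/def2-TZVP on geometries from B3LYP-D3(BJ)/def2-SVP in the gas phase and every barrier as measured from the reactant at its lowest located minimum. In the calculation, going from the isobutyl member to the 4-nitrophenyl member raises the barrier in electronic energy above the reactant at its lowest located minimum at ωB97M-V/def2-TZVP//B3LYP-D3(BJ)/def2-SVP in the gas phase by 5.7 kcal/mol, from 20.3 kcal/mol to 26.0 kcal/mol.

The bond to ask about next is the one on the varied carbon. How long is H9-C6 at each saddle point? In the optimised structures, H9-C6 at the transition state of the isobutyl member, 1.69 Å, is longer than that bond at the transition state of the 4-nitrophenyl member, 1.58 Å. The hydrogen is still shared with C9, so how do its two contacts compare within each member? H9-C9 at the transition state of the isobutyl member, 1.23 Å, is shorter than H9-C6, 1.69 Å, and H9-C6 at the transition state of the 4-nitrophenyl member, 1.58 Å, is longer than H9-C9, 1.26 Å. Then the sulfur end, two atoms away from the group: how long is C4-S7? C4-S7 at the transition state of the isobutyl member, 2.36 Å, is shorter than that bond at the transition state of the 4-nitrophenyl member, 2.48 Å.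

Lengths of different bonds cannot be compared directly, and a common measure is needed: by bond order is meant the Wiberg bond order in the IAO basis, at B3LYP-D3(BJ)/def2-SVP. How far have the bonds come overall? The mean share of their change in bond order that the three forming and breaking bonds have made at the transition state of the isobutyl member, 36%, is smaller than that at the transition state of the 4-nitrophenyl member, 43%. Which bond has come furthest within each member? At the transition state of the isobutyl member, C4-S7 is further along than H9-C6, and H9-C9 and H9-C6 are about equally far along at the transition state of the isobutyl member. At the transition state of the 4-nitrophenyl member, H9-C6 is less advanced than C4-S7, and H9-C9 and H9-C6 are about equally far along at the transition state of the 4-nitrophenyl member.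

How evenly do the three bonds change? The synchronicity at the transition state of the isobutyl member, 0.79, and that at the transition state of the 4-nitrophenyl member, 0.81, are about the same. Where on the path does each saddle point stand? The transition state of the isobutyl member is early, and the transition state of the 4-nitrophenyl member is central. And where does each step end? Computed once more, the reaction energy in electronic energy between the separate, relaxed molecules of the two sides at ωB97M-V/def2-TZVP//B3LYP-D3(BJ)/def2-SVP in the gas phase for the isobutyl member, -25.9 kcal/mol, is lower than that for the 4-nitrophenyl member, -15.1 kcal/mol.

Does the barrier go along with the H9-C6 distance at the transition state?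

In this pair the lower barrier in electronic energy above the reactant at its lowest located minimum at ωB97M-V/def2-TZVP//B3LYP-D3(BJ)/def2-SVP in the gas phase goes with the longer H9-C6 distance at the transition state.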